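Start with what is drawn. One partner is `C[C:8](N)=[O:4]`, an amide: its carbon C8 carries a methyl group, an amino group and the doubly bonded oxygen O4. The other partner is `[H]/N=[CH:9]/[CH2:1][NH2:5]`. Its imine carbon C9 is joined to the methylene carbon C1, and C1 carries the amine nitrogen N5, which holds the hydrogen H5. The products are `[CH2:1]=[NH:5]` and `[H]/N=[CH:9]/[C:8](C)(N)[OH:4]`. Reading one side against the other, the carbon-carbon bond C1-C9 breaks and the N-H bond N5-H5 breaks. In their place C9-C8 forms and H5-O4 forms. C1-N5 rises to a double bond, and C8-O4 drops to a single bond. C8 ends up with four single bonds: to methyl, amino, hydroxyl and the imine carbon. The six reacting atoms N5, H5, O4, C8, C9 and C1 close a ring of six atoms at the transition state.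

What would one expect from the drawing alone? The forecaster reasoned that a carbon-carbon bond is given up and another made with nothing in the products to pay for it. It reasoned that the amide would lose the conjugation of its nitrogen lone pair once C8 goes tetrahedral. The forecaster judged the amine nitrogen a poor acid, and it thought that O4 would take up a proton only once C9 had started to bond to C8. The carbon skeleton should therefore move first in its view, with C1-C9 stretching before H5 is handed to O4. The forecaster pictured the hydrogen shift as a second stage of the path. It expected a transition state on the product side, with the tetrahedral carbon already developed. The forecaster assumed that the gas phase and an unactivated amide would add to the cost, and it guessed a barrier accordingly.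

Now to the computed path, and two conventions come with it. On energies, what follows is electronic energy at B3LYP-D3(BJ)/def2-SVP in the gas phase wherever nothing else is named, with each barrier counted from the complex of the two partners. On bonding, by bond order is meant the Wiberg bond order in the IAO basis.

The thing to look at on the way up is the carbon skeleton set against the hydrogen still sitting on N5: 25% into the stretch of the path in which the bonds change, the electronic energy at B3LYP-D3(BJ)/def2-SVP in the gas phase stands at 51.1 kcal/mol above the complex of the two partners; C9-C8 is 2.15 Å long (bond order 0.16), H5-O4 is 1.60 Å long (0.11), C1-C9 is 1.84 Å long (0.77), N5-H5 is 1.02 Å long (0.79).

Next, where is the top? The calculation places it at a barrier in electronic energy above the complex of the two partners at B3LYP-D3(BJ)/def2-SVP in the gas phase that comes to 73.8 kcal/mol. A second functional on the same geometry returns a barrier in electronic energy above the complex of the two partners at ωB97M-V/def2-TZVP//B3LYP-D3(BJ)/def2-SVP in the gas phase that comes to 80.0 kcal/mol. On the height, the blind forecast of 47.0 kcal/mol for the barrier in electronic energy above the complex of the two partners at B3LYP-D3(BJ)/def2-SVP in the gas phase lies 26.8 kcal/mol under the calculated value.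

The position of that top along the path is the next question. The blind forecast that the transition state would be late does not hold: judged by how far the bond changes have come, the transition state is central.

Then comes the number of stages, read from the way the four bonds change. The forecast that the path would run in two stages does not hold: along the path the bonds change in one stage.

As for the sequence of carbon-carbon cleavage and hydrogen arrival on oxygen, the forecast that C1-C9 would change before H5-O4 along the path has the numbers leaning its way: on the way up they put C1-C9 ahead, though not by enough on every measure for a firm call.

What remains is the product end, where the new hydroxyl group on C8 and the departing methanimine are the things to inspect: 99% into the stretch of the path in which the bonds change, the electronic energy at B3LYP-D3(BJ)/def2-SVP in the gas phase stands at 47.2 kcal/mol above the complex of the two partners; C9-C8 is 1.58 Å long (bond order 0.91), H5-O4 is 0.99 Å long (0.72), C1-C9 is 2.42 Å long (0.06), N5-H5 is 1.64 Å long (0.16).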